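Question: for the step `C/[N+:8]([CH2-:9])=[CH:4]/[C:6](C)=O.NC(=O)[CH:1]=[CH2:7]>>C[N:8]1[CH2:9][CH2:7][C@@H:1](C(N)=O)[C@H:4]1[C:6](C)=O`, which bonds are made and broken, and what stands at the reacting atoms on each side?

C4-C1 and C9-C7 have to be made, and neither partner loses an atom.

As drawn, from left to right, this step is a 1,3-dipolar cycloaddition of an azomethine ylide to an alkene.

The ylide `[CH2-:9]/[N+:8](C)=[CH:4]\[C:6](C)=O` has a reacting chain of three atoms: C4, N8 and C9. N8 carries a methyl group and the formal positive charge, and it is doubly bonded to C4. C9 is a methylene end with the formal negative charge. C4 holds one hydrogen and an acetyl group, attached through the carbonyl carbon C6. The alkene `[CH2:7]=[CH:1]C(N)=O` is acrylamide: C7 is its terminal methylene, and C1 holds one hydrogen and the carbamoyl group.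

The product side has one neutral molecule, `C[C:6](=O)[C@@H:4]1[C@H:1](C(N)=O)[CH2:7][CH2:9][N:8]1C`, a saturated five-membered ring with one nitrogen. C1-C7 drops to a single bond. The carbon-nitrogen double bond of the ylide is also single on this side, and N8 has three single bonds and no formal charge. C7 and C9 are adjacent methylene groups. C1 and C4 are neighbouring stereocentres, drawn with defined configuration: C1 bears the carbamoyl group and C4 the acetyl group.

The geometries come from B3LYP-D3(BJ)/def2-SVP and stay the same at both levels; the comparison is of electronic energies in the gas phase; by reaction energy is meant the difference between the separate, relaxed molecules of the two sides.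

This step's reaction energy is -54.6 kcal/mol at B3LYP-D3(BJ)/def2-SVP and -59.1 kcal/mol at ωB97M-V/def2-TZVP, a shift of -4.5 kcal/mol.

Among the 449 steps counted for this class, the same change of level shifts the reaction energy by -6.9 kcal/mol in the median, by -8.5 kcal/mol to -5.0 kcal/mol in eight of ten; this step is among those counted and lies over that span.

On a further step of the class, take 6.9 kcal/mol off its reaction energy at B3LYP-D3(BJ)/def2-SVP to estimate the one at ωB97M-V/def2-TZVP, allowing 1.9 kcal/mol, that span's farthest reach from its median; what the margin covers is the shift's spread among the counted steps, not the error of either level.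

For this step the rule yields -54.6 kcal/mol less 6.9 kcal/mol, that is -61.5 kcal/mol; the calculation at ωB97M-V/def2-TZVP has -59.1 kcal/mol; the difference, 2.4 kcal/mol, is outside the margin.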